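Student: What has to happen to the bonds when `CC(C)(C)O[C:5]1=[CH:4][C@H:7](C)[O:9]1>>CC(C)(C)O[C:5](/[CH:4]=[CH:7]/C)=[O:9]` runs from left to right?

Tutor: Begin with the bonds that have to be made and broken. O9-C7 breaks, and no two atoms that stand apart in the reactant become joined. The other changes stay inside the chain of atoms that is already there: C5-C4 drops to a single bond, O9-C5 rises to a double bond, and C4-C7 rises to a double bond.

Now read the two structures slowly. The reactant holds a four-membered ring of three carbons and one oxygen. In that ring C5 carries the tert-butoxy group and is double-bonded to C4, which carries one hydrogen. C7 carries the methyl group and one hydrogen, and it is joined to both C4 and O9, so the ring closes through O9 back to C5. On the right the ring is gone. The carbon chain runs from the methyl group through C7 and C4 to C5, and C5 now holds O9 as the carbonyl oxygen of an ester group, next to the oxygen of the tert-butoxy group. C7 is a stereocentre on the left and a carbon of the double bond on the right, and that double bond is drawn trans.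

As drawn, from left to right, this step is a four-electron ring opening of a 2H-oxete.

That leaves the energy and the course of the bonds to work through, and two conventions come in here. Barriers are counted from the minimum at the reactant end of the path; unless something else is named they are given in electronic energy, in the gas phase, at B3LYP-D3(BJ)/def2-SVP. The bond orders are of Wiberg's kind, in the IAO basis. Along the path the bonds change in one stage.

Take O9-C7 as the bond to watch. How long is it near the start of the climb, and where does the energy stand there? At 4% of the stretch of the path in which the bonds change the electronic energy at B3LYP-D3(BJ)/def2-SVP in the gas phase is 7.5 kcal/mol above the minimum at the reactant end of the path, with O9-C7 at 1.61 Å (bond order 0.82).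

Further along, where does the transition state lie? The transition state lies at 51% of the stretch of the path in which the bonds change. Judged by how far the bond changes have come, the transition state is central.

How high does it stand? The calculation gives a barrier of 17.6 kcal/mol in electronic energy above the minimum at the reactant end of the path at B3LYP-D3(BJ)/def2-SVP in the gas phase. Beside it stands a barrier of 20.1 kcal/mol in electronic energy above the minimum at the reactant end of the path at ωB97M-V/def2-TZVP//B3LYP-D3(BJ)/def2-SVP in the gas phase.

Where along the stretch does the breaking bond reach the middle of its change? O9-C7 is half changed at 54% of the stretch of the path in which the bonds change.

Look at O9-C7 once more, on the other side of the transition state. At 95% of the stretch of the path in which the bonds change the electronic energy at B3LYP-D3(BJ)/def2-SVP in the gas phase is 4.5 kcal/mol above the minimum at the reactant end of the path, with O9-C7 at 2.23 Å (bond order 0.10). At 95% of that stretch the path is not yet at its end: the energy there lies 46.4 kcal/mol above the minimum at the product end of the path. The step comes with a -41.9 kcal/mol reaction energy in electronic energy between the minima at the two ends of the path at B3LYP-D3(BJ)/def2-SVP in the gas phase.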